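In `F/[CH:7]=[CH:4]/[CH:9]=[CH2:5].C[C:2]1=[CH:8]CCCC1=O>>C[C@:2]12C(=O)CCC[C@H:8]1[C@H:7](F)[CH:4]=[CH:9][CH2:5]2`, fluorine sits on C7, at one end of the chain of C7, C4, C9 and C5, and C5 is a bare methylene end. In the six-membered ring of the other molecule, C2 carries a methyl group and stands next to the ketone carbon, while C8 carries one hydrogen. The step drawn here, read from left to right, is a Diels-Alder reaction. Two bonds form, C5-C2 and C7-C8, and a new six-membered ring closes. C9-C4 rises to a double bond, and C5-C9, C4-C7 and C2-C8 each drop to a single bond. At the transition state, which is exo, the reacting atoms form a ring of six atoms.

The forecaster reasoned that approach to the trisubstituted double bond would be costly because C2 had to become a quaternary centre. The forecaster thought that C7 would react more sluggishly than a bare end. The forecaster judged that the ketone would activate the double bond only moderately. The forecaster expected the trade of two pi bonds for two sigma bonds to be strongly downhill. The forecaster assumed that the quaternary, cis-fused framework and the methyl group and fluorine in the new ring would temper that gain.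

Turning to the calculation, the level is ωB97M-V/def2-TZVP//B3LYP-D3(BJ)/def2-SVP in the gas phase, the energies are given in electronic energy and a barrier is counted from the separated molecules, unless something else is named. The calculation finds a barrier of 23.4 kcal/mol in electronic energy above the separated molecules at ωB97M-V/def2-TZVP//B3LYP-D3(BJ)/def2-SVP in the gas phase. The blind forecast of 25.5 kcal/mol for the barrier in electronic energy above the separated molecules at ωB97M-V/def2-TZVP//B3LYP-D3(BJ)/def2-SVP in the gas phase turned out 2.1 kcal/mol too high. A second starting point is available, and from there the saddle point stands at a barrier of 24.9 kcal/mol in electronic energy above the complex of the two partners at ωB97M-V/def2-TZVP//B3LYP-D3(BJ)/def2-SVP in the gas phase.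

The same geometries can also carry other levels of theory. The barrier in electronic energy above the separated molecules in the gas phase, always with the saddle point and the minima on both sides as optimised at B3LYP-D3(BJ)/def2-SVP, comes to 17.2 kcal/mol at B3LYP-D3(BJ)/def2-SVP, 29.4 kcal/mol at B3LYP/6-31G(d), 19.4 kcal/mol at M06-2X/6-31G(d), 25.0 kcal/mol at ωB97X-D/def2-TZVP and 23.4 kcal/mol at ωB97M-V/def2-TZVP. Each of these levels also has its own shift. With B3LYP-D3(BJ)/def2-SVP as the reference, B3LYP/6-31G(d)//B3LYP-D3(BJ)/def2-SVP gives a barrier, counted from the separated molecules, that is 12.2 kcal/mol higher, in electronic energy in the gas phase. With B3LYP-D3(BJ)/def2-SVP as the reference, M06-2X/6-31G(d)//B3LYP-D3(BJ)/def2-SVP gives a barrier, counted from the separated molecules, that is 2.2 kcal/mol higher, in electronic energy in the gas phase. With B3LYP-D3(BJ)/def2-SVP as the reference, ωB97X-D/def2-TZVP//B3LYP-D3(BJ)/def2-SVP gives a barrier, counted from the separated molecules, that is 7.8 kcal/mol higher, in electronic energy in the gas phase.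

Four continuum models of the medium come last. Going from the gas phase to a conductor-like polarizable continuum model of acetonitrile at B3LYP-D3(BJ)/def2-SVP, in electronic energy, moves the barrier, counted from the separated molecules, by 0.5 kcal/mol: the two values count as about the same, and going from the gas phase to the SMD (solvation model based on density) continuum model of acetonitrile at B3LYP-D3(BJ)/def2-SVP, in electronic energy, moves the barrier, counted from the separated molecules, by 0.4 kcal/mol: the two values count as about the same. The same pair of models applied to the second solvent completes the set. Going from the gas phase to a conductor-like polarizable continuum model of toluene at B3LYP-D3(BJ)/def2-SVP, in electronic energy, moves the barrier, counted from the separated molecules, by 0.3 kcal/mol: the two values count as about the same, and going from the gas phase to the SMD (solvation model based on density) continuum model of toluene at B3LYP-D3(BJ)/def2-SVP, in electronic energy, moves the barrier, counted from the separated molecules, by 0.9 kcal/mol: the two values count as about the same.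

The step leads to the bicyclic ketone `C[C@@]12CC=C[C@@H](F)[C@@H]1CCCC2=O`. The path ends in a reaction energy of -39.8 kcal/mol in electronic energy between the minima at the two ends of the path at ωB97M-V/def2-TZVP//B3LYP-D3(BJ)/def2-SVP in the gas phase. Its companion value is a reaction energy of -35.8 kcal/mol in electronic energy between the minima at the two ends of the path at B3LYP-D3(BJ)/def2-SVP in the gas phase. The third value is a reaction energy of -41.4 kcal/mol in electronic energy between the separate, relaxed molecules of the two sides at ωB97M-V/def2-TZVP//B3LYP-D3(BJ)/def2-SVP in the gas phase. The blind forecast of -32.0 kcal/mol for the reaction energy in electronic energy between the separate, relaxed molecules of the two sides at ωB97M-V/def2-TZVP//B3LYP-D3(BJ)/def2-SVP in the gas phase turned out 9.4 kcal/mol too high.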